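We start at the reactant end of the path, with the two partners as drawn: `[H]/[N:5]=[N+:1](/C(O)(O)O)[CH2-:7].C[CH3:6]>>C[CH2:6][CH2:7][N:1](C(O)(O)O)[NH2:5]`. Let us read the left side slowly. One partner is a chain of three atoms, C7, N1 and N5. C7 is a methylene end with a formal negative charge. N1 carries the formal positive charge, and it also bears a carbon with three hydroxy groups. N5 is joined to N1 by a double bond and holds one hydrogen. The other partner is ethane; C6 is one of its two carbons, and H6 is one of the hydrogens on C6.

Now the right side. C6 is bonded to C7, so the two ethane carbons and C7 make up a propyl chain. N5 carries the former H6 beside its own hydrogen, and N1 is an uncharged nitrogen bearing C7, N5 and the carbon with the three hydroxy groups. Reading across, two bonds form, C7-C6 and N5-H6, and one breaks, C6-H6. N1-N5 drops to a single bond. At the transition state the reacting atoms form a ring of five atoms: C7, N1, N5, H6 and C6.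

Three questions stand on the board. How high is the saddle point of this path? Where along the path does it lie? Do the bonds change together or one after the other?

To read the path we need our conventions. Barriers are counted from the complex of the two partners; unless something else is named they are given in electronic energy, in the gas phase, at B3LYP-D3(BJ)/def2-SVP. By bond order is meant the Wiberg bond order in the IAO basis.

Three distances carry the story: C7-C6, N5-H6 and C6-H6. We take a point on the climb and read all three there. In the calculation, at 25% of the stretch of the path in which the bonds change the electronic energy at B3LYP-D3(BJ)/def2-SVP in the gas phase is 30.5 kcal/mol above the complex of the two partners, with C7-C6 at 2.48 Å (bond order 0.10), N5-H6 at 1.64 Å (0.14), C6-H6 at 1.12 Å (0.81).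

Next we look at the saddle point itself. Where does it lie? The transition state comes at 42% of the stretch of the path in which the bonds change, and judged by how far the bond changes have come, the transition state is central. How high does it stand? The calculation finds for it a barrier of 43.6 kcal/mol in electronic energy above the complex of the two partners at B3LYP-D3(BJ)/def2-SVP in the gas phase. Beside it stands a barrier of 43.9 kcal/mol in electronic energy above the complex of the two partners at ωB97M-V/def2-TZVP//B3LYP-D3(BJ)/def2-SVP in the gas phase.

Now the two new bonds at that same geometry. Which of them has come further there? N5-H6 is further along than C7-C6 at the transition state.

We widen the view from that one geometry to the stretch as a whole. Do the bonds change together or one after the other? C7-C6 is half changed at 47% of the stretch of the path in which the bonds change, N5-H6 is half changed at 41% of that stretch, and C6-H6 is half changed at 41% of that stretch. How many stages does the path have? The path has a single stage.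

We cross the saddle point and follow the same three distances toward the product side. On the computed path, at 99% of the stretch of the path in which the bonds change the electronic energy at B3LYP-D3(BJ)/def2-SVP in the gas phase is 4.2 kcal/mol above the complex of the two partners, with C7-C6 at 1.93 Å (bond order 0.89), N5-H6 at 1.02 Å (0.89), C6-H6 at 2.05 Å (0.03). The point at 99% of that stretch is not the path's end: its energy stands 29.6 kcal/mol above the minimum at the product end of the path. The calculation gives a reaction energy of -25.4 kcal/mol in electronic energy between the minima at the two ends of the path at B3LYP-D3(BJ)/def2-SVP in the gas phase.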